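Which bonds have to be made and broken in `C=[C:4](C/[C:2](C)=[C:9](\N)O)[OH:5]>>C=[C:4]1C[C:2]1(C)[C:9](N)(O)[OH:5]`, and among which of the atoms C4, C2, C9 and O5? The steps of one class all share one pattern of changing bonds between the same elements; in this step a carbon-carbon bond forms, a carbon-oxygen bond forms, a carbon-oxygen bond breaks and a carbon-carbon double bond becomes a single bond; the members are steps that start from one molecule, taken from a public data set and computed anew. For the class it counts which bonds change and which of them share an atom, nothing else in the molecule; no member has more than 10 non-hydrogen atoms.

What is the starting molecule? It is an open chain of five carbons with a methyl branch on C2. One end is a terminal methylene group, double-bonded to C4. C4 carries the hydroxyl oxygen O5, and a single methylene carbon joins it to C2. C2 carries the methyl group and is double-bonded to C9, the other end of the chain, which bears an amino group and a hydroxyl group.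

What changes between the labelled atoms? C4-C2 forms, between two carbons that the methylene carbon already links. C9-O5 forms, and C4-O5 breaks. C9-C2 drops to a single bond. At the saddle point the reacting atoms C4, C2, C9 and O5 form a ring of four atoms.

What is new in the product? A three-membered carbon ring is closed by C4, C2 and the methylene carbon between them. C4 now bears the terminal methylene group through a double bond outside the ring. C2 is a ring carbon bearing the methyl group and C9. C9 is a saturated carbon with the amino group, its original hydroxyl group and O5 as a second hydroxyl group.

The two barriers told here count from the minimum at the reactant end of the path; in this class one molecule passes through the saddle point; all at B3LYP-D3(BJ)/def2-SVP in the gas phase, the geometries and harmonic frequencies too. A barrier with zero-point energy is the electronic barrier plus the change in the energy that vibrations retain at absolute zero. With zero-point energy the barrier of this step reads 78.6 kcal/mol, in electronic energy 81.6 kcal/mol: they differ by the correction, -3.0 kcal/mol. In the 120 steps counted for this class the median correction is -2.5 kcal/mol, four in five from -3.4 kcal/mol to -1.7 kcal/mol; this step's correction lies inside that range. On a further step of the class take 2.5 kcal/mol off the electronic barrier and keep a margin of 0.9 kcal/mol: that held in at least four of five counted steps. Here: 79.1 kcal/mol with the median correction, 78.6 kcal/mol by the calculation: 0.5 kcal/mol apart, inside the margin.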